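The question is this: along the path of `C/[CH:6]=[S+:7]/[O-:3].C=CC(=O)[CH:4]=[CH2:2]>>C=CC(=O)[C@H:4]1[C@H:6](C)[S:7][O:3][CH2:2]1`, which bonds change, where does the transition state lie, how high is the barrier, and do the new bonds change together or one after the other?

Two bonds have to be made, C6-C4 and O3-C2. No bond has to be broken outright. C6-S7 drops to a single bond, and C4-C2 drops to a single bond. S7-O3 is drawn as a single bond on both sides.

The structures show where these changes sit. In the sulfine, C6 carries a methyl group and a hydrogen and is doubly bonded to S7, and S7 carries O3. The chain of C6, S7 and O3 enters the new ring as a unit of three atoms, and its two ends, C6 and O3, are the atoms that take up new partners. The other reactant is a ketone with two vinyl groups on the carbonyl carbon. One of these groups reacts: C4 is its carbon attached to the carbonyl carbon, and C2 is its terminal methylene carbon. The carbonyl group and the other vinyl group stay as drawn, and the product carries them on C4. C6 joins C4 and O3 joins C2, so a ring closes. It runs from C4 through C6, S7, O3 and C2 back to C4, which makes five ring atoms, with sulfur and oxygen as neighbours. C4 and C6 are stereocentres in the product.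

The step drawn here, read from left to right, is a 1,3-dipolar cycloaddition of a sulfine (a thiocarbonyl oxide) to an alkene.

The transition state of this path is exo, with the ketone's carbonyl group s-trans to the reacting double bond. How high does the energy stand at the top of the path, and where in the changes of the bonds does that top lie?

Unless something else is named, an energy here is an electronic energy at B3LYP-D3(BJ)/def2-SVP in the gas phase, and a barrier is counted from the complex of the two partners. By bond order is meant the Wiberg bond order in the IAO basis.

The atoms to look at on the path are the two pairs that become bonded, C6 with C4 and O3 with C2. 2% into the stretch of the path in which the bonds change, the electronic energy at B3LYP-D3(BJ)/def2-SVP in the gas phase stands at 3.7 kcal/mol above the complex of the two partners; C6-C4 is 2.82 Å long (bond order 0.04), O3-C2 is 2.50 Å long (0.08).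

The next place to look at is the top of the climb. Where does the transition state lie? The transition state comes at 48% of the stretch of the path in which the bonds change. Judged by how far the bond changes have come, the transition state is early. And how high is it? The calculation gives a barrier in electronic energy above the complex of the two partners at B3LYP-D3(BJ)/def2-SVP in the gas phase that comes to 12.9 kcal/mol. Beside it stands a barrier in electronic energy above the complex of the two partners at ωB97M-V/def2-TZVP//B3LYP-D3(BJ)/def2-SVP in the gas phase that comes to 21.3 kcal/mol.

The same two pairs of atoms are now to be read at the saddle point itself. 48% into the stretch of the path in which the bonds change, the electronic energy at B3LYP-D3(BJ)/def2-SVP in the gas phase stands at 12.9 kcal/mol above the complex of the two partners; C6-C4 is 2.35 Å long (bond order 0.30), O3-C2 is 1.97 Å long (0.44). The point at 48% of that stretch is not the path's end: its energy stands 46.6 kcal/mol above the minimum at the product end of the path. The step as a whole has a reaction energy in electronic energy between the minima at the two ends of the path at B3LYP-D3(BJ)/def2-SVP in the gas phase that comes to -33.7 kcal/mol.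

Do the two new bonds change together or one after the other? Along the path the bonds change in one stage. C6-C4 reaches half of its change at 61% of the stretch of the path in which the bonds change, and O3-C2 reaches half of its change at 52% of that stretch. A basis as small as def2-SVP describes oxidised sulfur poorly. B3LYP-D3(BJ)/def2-SVP puts this step's reaction energy too low: on the same geometries ωB97M-V/def2-TZVP gives -28.5 kcal/mol.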